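`O=[C:7]1[CH2:9][C@H:6](c2ccc(Br)cc2)[O:3]1>>O=[C:7]=[O:3].Brc1ccc([CH:6]=[CH2:9])cc1`

`O=[C:7]1[CH2:9][C@@H:6](C2CC2)[O:3]1>>O=[C:7]=[O:3].C1CC1[CH:6]=[CH2:9]`

Read from left to right, both reactions drawn here are of one class: each is a loss of carbon dioxide from a beta-lactone ([2+2] cycloreversion to an alkene).

Common to both reactions is a four-membered ring of three carbon atoms and one oxygen atom, a cyclic ester with a carbonyl oxygen outside the ring. In each reactant the carbonyl carbon C7 is bonded to the ring oxygen O3 and to the methylene carbon C9; C9 is bonded to the methine carbon C6, and C6 is bonded to O3. Two ring bonds break in each reaction, C9-C7 and C6-O3, and they lie opposite each other in the ring. C9-C6 rises to a double bond, and O3-C7 rises to a double bond. The one group that is changed is the substituent on C6, so it stands directly on an atom that loses its bond to O3. The 4-bromophenyl member carries there a benzene ring with bromine at the position opposite the point of attachment; the cyclopropyl member carries a saturated ring of three carbon atoms. C9 bears only its two hydrogens in both members. The products of each reaction are carbon dioxide, made up of C7, O3 and the carbonyl oxygen, and an alkene whose double bond joins C6 and C9, with the changed group on C6.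

No lower barrier is named where the two lie within 1.0 kcal/mol; every barrier below is an electronic energy at B3LYP-D3(BJ)/def2-SVP; either member's barrier starts from the reactant at its lowest located minimum; the geometries come from the gas phase for both media.

In the gas phase the calculation gives 32.0 kcal/mol for the 4-bromophenyl member and 33.3 kcal/mol for the cyclopropyl member: the two lie 1.3 kcal/mol apart, and the 4-bromophenyl member has the lower barrier.

The barriers in a conductor-like polarizable continuum model of toluene are 29.0 kcal/mol for the 4-bromophenyl member and 29.9 kcal/mol for the cyclopropyl member: the two lie 0.9 kcal/mol apart, too close to call.

With the change of medium the 4-bromophenyl member's barrier moves by -3.0 kcal/mol and the cyclopropyl member's by -3.4 kcal/mol; the gap between the two, counted as the cyclopropyl member's barrier less the 4-bromophenyl member's, changes from +1.3 kcal/mol to +0.9 kcal/mol, by 0.4 kcal/mol.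

Over 196 counted pairs, made of 106 reactions of this class, a single barrier moves by a median of 2.2 kcal/mol, the gap of a pair by a median of 0.8 kcal/mol, signs left aside; eight of ten gaps stay within 1.6 kcal/mol; of the 151 pairs whose gap is called in the gas phase, the order in the conductor-like model of toluene is the same in 145, the reverse in none and too close to call in 6; the count takes in this pair too.

With a further pair of the class in view, carry the gap over from the gas phase to the conductor-like model of toluene unchanged and allow 1.6 kcal/mol, which covers eight cases of ten; a single barrier is another matter: its median move, 2.2 kcal/mol, is at least twice the gap's, 0.8 kcal/mol; the 1.6 kcal/mol comes from the spread of the gaps' moves and says nothing of the error of the continuum model.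

This pair's own move of the gap, 0.4 kcal/mol, lies within the 1.6 kcal/mol that covers eight cases of ten; and the order that is called in the gas phase cannot be called in the conductor-like model of toluene.

How often such an estimate holds was counted on some computed cases of the class; for further cases it may hold less often.

Outside that comparison, on the same geometries, the more reliable ωB97M-V/def2-TZVP gives gas-phase barriers of 39.2 kcal/mol for the 4-bromophenyl member and 37.9 kcal/mol for the cyclopropyl member. By those values the cyclopropyl member has the lower barrier, the reverse of the order found above. In toluene, by the same solvent shifts as above, they become 36.2 kcal/mol for the 4-bromophenyl member and 34.5 kcal/mol for the cyclopropyl member, so there the cyclopropyl member has the lower barrier.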